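`CC(C)C[N:3](C)C.C[CH2:6][Br:8]`

On N3 sit two methyl groups and an isobutyl group, whose methylene carbon is bonded to N3 and whose branching carbon is the next one along the chain. C6 is a methylene carbon that bears a methyl group and Br8. Both starting molecules carry no formal charge. The reaction as drawn is `CC(C)C[N:3](C)C.C[CH2:6][Br:8]>>CC(C)C[N+:3](C)(C)[CH2:6]C.[Br-:8]`. As drawn, from left to right, this step is a Menshutkin reaction (an amine with an alkyl halide). N3-C6 forms and C6-Br8 breaks. C6 keeps its methyl group and exchanges Br8 for N3. N3 goes from three carbon neighbours to four and takes a formal positive charge, and Br8 leaves as bromide with a formal negative charge. The methyl groups and the isobutyl group on N3 stay as drawn.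

The forecaster pictured the lone pair on N3 attacking C6 from the side opposite Br8. The forecaster reasoned that the two methyl groups would leave N3 fairly accessible. The isobutyl branching should add little hindrance at N3. The forecaster reasoned that a primary carbon such as C6 should be open to attack. Bromide should leave readily in a polar medium, which would lower the barrier. The forecaster inferred the height of the barrier from these features. Charge separation along the path should pull the transition state toward the product side, so the forecaster concluded that it would be late. The forecaster thought that C6-Br8 would change before N3-C6. The forecaster expected a single stage with no intermediate.

What follows is electronic energy at B3LYP-D3(BJ)/ma-def2-SVP (with p functions on hydrogen) in a conductor-like polarizable continuum model of acetonitrile wherever nothing else is named, with each barrier counted from the complex of the two partners; the geometries were optimised in that medium too. The charges are IAO charges and the bond orders are of Wiberg's kind, in the IAO basis. The bonds to watch are N3-C6 and C6-Br8. 5% into the stretch of the path in which the bonds change, the electronic energy at B3LYP-D3(BJ)/ma-def2-SVP (with p functions on hydrogen) in a conductor-like polarizable continuum model of acetonitrile stands at 3.2 kcal/mol above the complex of the two partners; N3-C6 is 2.68 Å long (bond order 0.05), C6-Br8 is 2.14 Å long (0.84).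

Where does the transition state lie? The transition state lies at 38% of the stretch of the path in which the bonds change. How do N3-C6 and C6-Br8 stand at that point? 38% into the stretch of the path in which the bonds change, the electronic energy at B3LYP-D3(BJ)/ma-def2-SVP (with p functions on hydrogen) in a conductor-like polarizable continuum model of acetonitrile stands at 8.3 kcal/mol above the complex of the two partners; N3-C6 is 2.34 Å long (bond order 0.27), C6-Br8 is 2.44 Å long (0.52). The blind forecast that the transition state would be late does not hold: judged by how far the bond changes have come, the transition state is early. The climb to the saddle point comes out as an 8.3 kcal/mol barrier in electronic energy above the complex of the two partners at B3LYP-D3(BJ)/ma-def2-SVP (with p functions on hydrogen) in a conductor-like polarizable continuum model of acetonitrile. The same saddle point carries a 13.0 kcal/mol barrier in electronic energy above the complex of the two partners at ωB97M-V/def2-TZVP//B3LYP-D3(BJ)/ma-def2-SVP (with p functions on hydrogen) in a conductor-like polarizable continuum model of acetonitrile. The blind forecast of 21.0 kcal/mol for the barrier in electronic energy above the complex of the two partners at B3LYP-D3(BJ)/ma-def2-SVP (with p functions on hydrogen) in a conductor-like polarizable continuum model of acetonitrile was 12.7 kcal/mol too high.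

Then the atoms to look at are again N3, C6 and Br8. 96% into the stretch of the path in which the bonds change, the electronic energy at B3LYP-D3(BJ)/ma-def2-SVP (with p functions on hydrogen) in a conductor-like polarizable continuum model of acetonitrile stands at 13.7 kcal/mol below the complex of the two partners; N3-C6 is 1.70 Å long (bond order 0.82), C6-Br8 is 2.95 Å long (0.05). The point at 96% of that stretch is not the path's end: its energy stands 16.0 kcal/mol above the minimum at the product end of the path. The calculation gives a -29.7 kcal/mol reaction energy in electronic energy between the minima at the two ends of the path at B3LYP-D3(BJ)/ma-def2-SVP (with p functions on hydrogen) in a conductor-like polarizable continuum model of acetonitrile. The blind forecast that C6-Br8 would change before N3-C6 along the path has the numbers leaning in its favour: they put C6-Br8 ahead, though not by enough on every measure for a firm call. The forecast that the path would run in one stage holds: along the path the bonds change in one stage.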